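Start with the reaction as drawn, and ask what sits on each reacting atom: `O=[C:4]=[CH:1]F.COC(OC)[CH:7]=[O:9]>>COC(OC)[C@@H:7]1[C@@H:1](F)[C:4](=O)[O:9]1`. Take the left-hand molecule, `O=[C:4]=[CH:1]F`. C4 stands between its oxygen and C1, with a double bond to each, and it bears no further group. What does C1 bear? A fluorine and a hydrogen, and nothing else. Now take the right-hand molecule, `COC([CH:7]=[O:9])OC`, an aldehyde. C7 is doubly bonded to O9 and bears a hydrogen. Next to C7 stands the acetal carbon, which bears a hydrogen and two methoxy groups. O9 bears no group of its own. So you have a fluorine directly on one reacting carbon, and two methoxy groups one atom removed from another.

As drawn, from left to right, this step is a [2+2] cycloaddition of a ketene with a carbonyl compound to a beta-lactone.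

What has to change to get you from left to right? Look at the product, `COC(OC)[C@H:7]1[O:9][C:4](=O)[C@@H:1]1F`. It holds a four-membered ring. Walk round that ring and you pass from C1 to C4, from C4 to O9, from O9 to C7, and from C7 back to C1. Two bonds form. C1-C7 is the new carbon-carbon bond, joining the fluorine-bearing carbon to the former aldehyde carbon. C4-O9 is the new carbon-oxygen bond, and it closes the ring. Meanwhile C1-C4 drops to a single bond, and C7-O9 drops to a single bond. Does any bond break outright? None does: the two partners merge, and every atom of both stands in the product.

Where have the groups ended up? C1 is now a ring carbon that still bears its fluorine and its hydrogen. C7 is its neighbour in the ring, and it still bears its hydrogen and the acetal carbon with both methoxy groups. C4 keeps its oxygen as a carbonyl group outside the ring, and O9 is the ring oxygen, joined to C4 and C7. The product is drawn with a defined configuration at C1 and at C7.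

How far a bond has come means the share that it has made of its change in Wiberg bond order between the path's two ends; energies are electronic, at B3LYP-D3(BJ)/def2-SVP, in the gas phase, counted from the complex of the two partners. The step has a barrier of 15.3 kcal/mol and a reaction energy of -39.0 kcal/mol. At the saddle point C1-C7 measures 2.46 Å (bond order 0.23) and C4-O9 measures 1.77 Å (bond order 0.44). There the two forming bonds have come 33% of their way on the mean; in its class, 342 steps computed alike, the median is 34% and eight of ten lie between 29% and 41%: this step lies inside that span. These steps split at their median reaction energy, -30.7 kcal/mol: the more downhill half has its saddle points at a median of 32%, the other half at 36%: 4 points apart, the more downhill half the less far along, but step by step the tie is weak (a correlation of +0.33 between reaction energy and progress; under +0.50): in this class the two halves do not part clearly; this step is of the more downhill half. Beside two other classes computed alike, from the most downhill on, each with its median reaction energy and the median of how far the bonds have come at its saddle points: a 1,3-dipolar cycloaddition of an azomethine ylide to an alkene, 258 steps: -43.0 kcal/mol, 27%; this step's class, 342 steps: -30.7 kcal/mol, 34%; a [2+2] cycloreversion of a beta-lactam to an alkene and an isocyanate, 34 steps: +13.8 kcal/mol, 66%. Eight of ten or more of the steps of this step's class keep within 7 points of its median; allow for as much on a next step of the class.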